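I begin with the drawing: `Oc1c(O)c(C)c(c(c1[CH:2]=[O:10])COCc1ccccc1)CC=C.[OH:4][C:11]([C@@H]1CCC[N:8]1/[CH:5]=[CH:6]/C)=O>>c1(COCc2ccccc2)c([C@H:2]([OH:10])[C@@H:6](C)/[CH:5]=[N+:8]2/CCC[C@H]2[C:11](=O)[O-:4])c(O)c(c(c1CC=C)C)O`. On the left, C2 is an aldehyde carbon, double-bonded to O10 and attached to a benzene ring. Its neighbours on that ring bear a hydroxyl group and a benzyloxymethyl group. The ring also carries a second hydroxyl group, a methyl group and an allyl group. In the partner, C6 bears a methyl group and is double-bonded to C5. C5 sits on N8, the nitrogen of a pyrrolidine ring. The ring carbon next to N8 bears a carboxylic acid, and O4 of that acid holds H4. On the right, C2-C6 is a new bond and O10-H4 is a new bond. H4-O4 breaks. C5-C6 becomes single, N8-C5 turns into a double bond, and C2-O10 falls to a single bond. The product carries a positive charge on N8 and a negative charge on O4.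

What happens here is an addition of a proline enamine to an aldehyde.

How high is the barrier of this step? In which kind of energy? Counted from what?

I turn to energies: barriers count from the isolated molecules, as gas-phase electronic energy, where nothing else is named. Behind the energies and structures stands a neural network potential, OrbMol v2. The calculation gives a barrier of 8.3 kcal/mol in electronic energy above the isolated molecules. One initial conformer stands behind the barrier.

The treatment of low modes after Grimme places each vibration's entropy between that of a harmonic oscillator and that of a free rotor, the softer the vibration the closer to the rotor, while zero-point energy and enthalpy stay harmonic. In free energy (1 atm, 298 K, Grimme's treatment of low modes), the barrier from the separate molecules is 16.4 kcal/mol above its value in electronic energy. I note a barrier of 24.7 kcal/mol in free energy above the separate molecules.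

Now the zero of the count. The substrate and the propanal proline enamine are two partners, and that gives me two zeros. Counting from the complex of the two partners instead of the separate molecules adds 11.4 kcal/mol to the electronic barrier. The same saddle point carries a barrier of 19.7 kcal/mol in electronic energy above the partners' complex. In free energy I write down a barrier of 21.2 kcal/mol in free energy above the two partners' complex.

Last, I look at the product. This step shows a reaction energy that comes to 7.7 kcal/mol in electronic energy between the minima at either end (the zero here is the complex, not the separate molecules). The potential was trained to match ωB97M-V with def2-TZVPD. The energy of the saddle point was lowered by three tenths of a kcal/mol, to match DFT on like steps.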